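I start from what is drawn in `c1ccc([C@H:2]([O:1][CH:5]=[CH2:9])[CH:8]=[CH2:3])nc1`. C2 is the crowded centre of the map: it bears a hydrogen, the pyridine ring, the oxygen O1 and the vinyl group made of C8 and C3. On the other side of O1 sits a second vinyl group, C5 and C9. I count the chain: C9, C5, O1, C2, C8, C3. Six atoms, with a double bond at each end and the oxygen in the middle.

Now the product, `c1ccc(/[CH:2]=[CH:8]/[CH2:3][CH2:9][CH:5]=[O:1])nc1`. C9-C3 forms. O1-C2 breaks. C5-O1 rises to a double bond, and that gives the aldehyde. C2-C8 rises to a double bond, which now stands next to the pyridine ring. C9-C5 drops to a single bond. C8-C3 drops to a single bond. I commit to that: one new carbon-carbon bond, one lost carbon-oxygen bond, and two double bonds that change place, in the same step.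

At the saddle point the reacting atoms form a ring of six atoms, and the calculation finds it as a boat. The saddle point and the minima on both sides were optimised at B3LYP-D3(BJ)/def2-SVP in the gas phase. Every other level is a single point on those geometries.

My questions are plain. How high is the barrier at the geometry's own level? What do the other two levels give for the same saddle point? What does the dispersion term do here?

I need a convention before any energy: unless something else is named, an energy here is an electronic energy at B3LYP-D3(BJ)/def2-SVP in the gas phase, and a barrier is counted from the reactant at its lowest located minimum.

I take the barrier at all three levels in one line: the barrier in electronic energy above the reactant at its lowest located minimum in the gas phase, always with the saddle point and the minima on both sides as optimised at B3LYP-D3(BJ)/def2-SVP, comes to 27.5 kcal/mol at B3LYP-D3(BJ)/def2-SVP, 28.1 kcal/mol at B3LYP/def2-SVP and 34.7 kcal/mol at ωB97X-D/def2-TZVP.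

Next I look at the pair of levels that differ in the dispersion term alone: at B3LYP-D3(BJ)/def2-SVP, in electronic energy, the D3(BJ) dispersion term moves the barrier, counted from the reactant at its lowest located minimum, by 0.6 kcal/mol, which counts as about the same.

Then I turn to the remaining level, and set against B3LYP-D3(BJ)/def2-SVP, ωB97X-D/def2-TZVP//B3LYP-D3(BJ)/def2-SVP raises the barrier, counted from the reactant at its lowest located minimum, by 7.2 kcal/mol, both in electronic energy in the gas phase.

The reaction energy is still open. The geometry's own level yields a -21.0 kcal/mol reaction energy in electronic energy between the separate, relaxed molecules of the two sides at B3LYP-D3(BJ)/def2-SVP in the gas phase. With the dispersion term left out I get a -22.6 kcal/mol reaction energy in electronic energy between the separate, relaxed molecules of the two sides at B3LYP/def2-SVP//B3LYP-D3(BJ)/def2-SVP in the gas phase. The third level returns a -21.1 kcal/mol reaction energy in electronic energy between the separate, relaxed molecules of the two sides at ωB97X-D/def2-TZVP//B3LYP-D3(BJ)/def2-SVP in the gas phase.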